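A: `O[C:6](O)=[O:5]` and `C[C:2](C)=[NH:14]` are the starting structures of the first reaction. `C[CH:9]=[CH2:4]` and `O[CH:10]1O[CH:11]1[OH:12]` are those of the second reaction.

B: Start with C6 and tell me what it carries.

A: C6 carries two hydroxyl groups and a double bond to O5. That is carbonic acid. The other structure has C2 with two methyl groups and a double bond to N14, and N14 carries one hydrogen.

B: Now the ring in the second reaction, the one that holds C10 and C11.

A: C10, C11 and an unlabelled oxygen make a ring of three atoms. C10 carries a hydroxyl group and one hydrogen. C11 carries one hydrogen and the hydroxyl group made of O12 and H12. The other structure is propene: C9 carries a methyl group and one hydrogen, and it has a double bond to C4, a methylene end.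

B: Take the drawn product of the reaction at C6 and show me what becomes of O5 and N14.

A: `C[C:2]1(C)[O:5][C:6](O)(O)[NH:14]1` is the product. Here N14-C6 forms and C2-O5 forms. C6-O5 drops to a single bond, and C2-N14 drops to a single bond. The drawn ring runs C2, O5, C6, N14 and back to C2, four atoms in all.

B: Name the groups on the outside of that ring, at C2 and C6.

A: C6 keeps both hydroxyl groups, C2 keeps both methyl groups, and N14 keeps its hydrogen. Every hydrogen stays on the atom that carried it at the start.

B: Give me the reacting atoms around C6.

A: C2, N14, C6 and O5 are the reacting atoms, and at the transition state they make a ring of four atoms.

B: Now follow H12.

A: `C[CH2:9][CH2:4][CH:10](O)O[CH:11]=[O:12]` is the product. H12 leaves O12 and lands on C9. O12-H12 breaks and H12-C9 forms. C10-C11 breaks, which opens the ring, and C10-C4 forms. C11-O12 rises to a double bond, and C9-C4 drops to a single bond.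

B: Say what C11 has become.

A: C11 now carries one hydrogen, a double bond to O12 and a single bond to the former ring oxygen: a formate ester group. C10 keeps its hydroxyl group and its hydrogen, still holds that oxygen, and now bears a propyl chain through C4. C9 carries its methyl group, its old hydrogen and the former H12.

B: List the reacting atoms around H12.

A: O12, H12, C9, C4, C10 and C11, in that sequence, make a ring of six atoms at the transition state.

B: Lay the drawings side by side at the double bonds and the rings, leaving out the labels.

A: In each drawing two bonds form. The first reaction opens both of its drawn double bonds, loses no bond outright and ends with a ring it did not have. The second reaction opens one drawn double bond, gains a new one elsewhere, and ends with its ring gone. Nitrogen stands in the first reaction alone.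

B: H12 is the atom to keep in view.

A: The hydrogens of the first reaction sit on the hydroxyl groups, the methyl groups and N14, and they all stay there. Those of the second reaction sit on the methyl group, on C9, C4, C10 and C11, and on the hydroxyl oxygens, and H12 alone moves to a new atom. With the drawings side by side, one or more of the bonds that form or break in the second reaction end at a hydrogen atom, in the first reaction none does; both start from two molecules and end as one; the two are paired because their electronic barriers lie within 5.0 kcal/mol, their heavy atoms within three, they share no molecule and are not of one class.

A: All barriers here stand at ωB97M-V/def2-TZVP on geometries from B3LYP-D3(BJ)/def2-SVP in the gas phase; each barrier is counted from the separated molecules. A frequency calculation at B3LYP-D3(BJ)/def2-SVP gives the zero-point and thermal terms; the temperature is 298.15 K. From electronic energy to free energy, the first reaction's barrier in kcal/mol reads 44.9 (electronic energy), 44.8 (zero-point energy added), 44.3 (enthalpy), 56.8 (free energy, harmonic, 1 atm), 55.3 (free energy, low modes after Grimme, 1 M). The barrier of the second reaction, kind by kind, in kcal/mol: 48.3 (electronic energy), 46.9 (with zero-point energy), 46.2 (enthalpy), 58.4 (free energy, harmonic, 1 atm), 56.8 (free energy, low modes after Grimme, 1 M).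

B: From 1 atm to 1 M both free-energy barriers fall by 1.9 kcal/mol at 298.15 K (RT ln 24.46): in each reaction two molecules become one saddle point. The low modes' treatment after Grimme moves the first reaction's barrier by +0.4 and the second's by +0.3 kcal/mol in the last step, apart from the standard state.

A: In electronic energy the second reaction's barrier is the higher by 3.4 kcal/mol, in free energy (low modes after Grimme, 1 M) by 1.5 kcal/mol: the gap has shrunk by 1.9 kcal/mol. Step by step, the first reaction's barrier less the second's changes by +1.3 with zero-point energy, by +0.2 on the way to enthalpy, by +0.3 on the way to free energy and by +0.1 kcal/mol in the last step; a plus raises the first reaction's barrier against the second's. The largest of the four parts is that of zero-point energy; that step leads in 57 of every 100 pairs of this kind (a hydrogen at the changing bonds in one reaction alone; both from two molecules to one) chosen as this one is, computed alike, in which one step leads at all. With zero-point energy the second reaction's barrier changes by -1.4 and the first reaction's by -0.1 kcal/mol: the lower step is the second reaction's.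

B: O12-H12 is the bond of the hydroxyl group on C11, and C11 stands next to C10 in the drawn ring.

A: As drawn, the first reaction starts with nine bonds to hydrogen, the second with ten. The first reaction has nine modes above 2,500 cm-1 in the two separate molecules and nine at the saddle point; the second has ten and nine; in both the first count equals the number of bonds to hydrogen atoms; O12-H12, the one bond to hydrogen that breaks in the second reaction, stands beside one such mode that is missing at its saddle point; the first reaction has no bond to hydrogen that breaks and keeps every such mode. The first reaction's zero-point step has +0.3 from the modes above 2,500 cm-1 and -0.4 kcal/mol from all other modes together, the second's -5.4 and +4.0 kcal/mol: the part of the modes above 2,500 cm-1 is the lower in the second reaction. The zero-point step is the lower where a hydrogen is among the atoms whose bonds form or break, as in 67 of 100 pairs of this kind; here every pair of the kind is counted, whichever step leads, and only the two zero-point steps are compared. The modes above 2,500 cm-1 are the stretches of the bonds to hydrogen; in the second reaction the hydrogen whose bond breaks has no such stretch at the saddle point, and that stretch's zero-point energy comes off the barrier; of the gap of 5.7 kcal/mol that the modes above 2,500 cm-1 put between the two zero-point steps, all other modes together close 4.4 kcal/mol again.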